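`C[C:1]#[N+:7][CH2-:6].COC(=O)C[C:5](C)=[CH2:3]>>COC(=O)C[C@@:5]1(C)[CH2:6][N:7]=[C:1](C)[CH2:3]1`

`C[C:1]#[N+:7][CH2-:6].C[C:5](C1CCC1)=[CH2:3]>>C[C:1]1=[N:7][CH2:6][C@@:5](C)(C2CCC2)[CH2:3]1`

The two reactions drawn here belong to one class: read from left to right, each is a 1,3-dipolar cycloaddition of a nitrile ylide to an alkene.

Both reactions start from the same nitrile ylide, and in both the alkene has the same core. The ylide has a methyl group on C1, C1 triply bonded to a positively charged N7, and N7 bonded to C6, a methylene carbon with the negative charge. The alkene has a terminal methylene carbon, C3, double-bonded to C5, and C5 carries a methyl group and one further group. In the (methoxycarbonyl)methyl member and the cyclobutyl member alike, C1-C3 forms, C6-C5 forms, C1-N7 drops to a double bond, and C3-C5 drops to a single bond. No bond breaks as drawn.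

The one group that is changed stands on C5, an atom that gains a bond. In the (methoxycarbonyl)methyl member it is a methylene carbon carrying a methyl ester, and the ester's carbonyl carbon is bonded to that methylene. In the cyclobutyl member it is a four-membered carbon ring, joined to C5 through one of its ring carbons.

Each product is a cyclic imine: a five-membered ring with one nitrogen and one carbon-nitrogen double bond. In that ring, C5 is a quaternary carbon bearing its methyl group and the changed group, and C1 keeps the methyl group of the ylide.

At 1.0 kcal/mol or less a gap counts as too close to call; either member's barrier starts from the separated molecules; the numbers compared are electronic energies in the gas phase; both levels use one set of geometries, optimised at B3LYP-D3(BJ)/def2-SVP. For the (methoxycarbonyl)methyl member the barrier at B3LYP-D3(BJ)/def2-SVP is 5.1 kcal/mol, for the cyclobutyl member it is 6.1 kcal/mol; the gap, 1.0 kcal/mol, is too close to call. At B3LYP-D3(BJ)/def2-TZVP, the (methoxycarbonyl)methyl member has a barrier of 7.1 kcal/mol and the cyclobutyl member one of 8.3 kcal/mol; the (methoxycarbonyl)methyl member's is the lower by 1.2 kcal/mol. The (methoxycarbonyl)methyl member's barrier moves by +2.0 kcal/mol from B3LYP-D3(BJ)/def2-SVP to B3LYP-D3(BJ)/def2-TZVP, the cyclobutyl member's by +2.2 kcal/mol; the gap between the two, counted as the cyclobutyl member's barrier less the (methoxycarbonyl)methyl member's, changes from +1.0 kcal/mol to +1.2 kcal/mol, by 0.2 kcal/mol. With 35 pairs of 53 reactions of this class counted, the sizes of the moves have these medians: 1.8 kcal/mol for a barrier, 0.2 kcal/mol for a gap; for eight of ten gaps the move is 0.5 kcal/mol or less; the order that is called at B3LYP-D3(BJ)/def2-SVP, in 23 pairs, stands at B3LYP-D3(BJ)/def2-TZVP in 23, is turned round in none and is too close to call in none; this pair is among those counted. Turning to a further pair of the class, the gap at B3LYP-D3(BJ)/def2-TZVP is estimated as the gap at B3LYP-D3(BJ)/def2-SVP, plus or minus 0.5 kcal/mol in eight cases of ten; the barriers themselves move at least twice as far: 1.8 kcal/mol in the median against 0.2 kcal/mol; these numbers are on the change of level alone, not on how true either level is. For this pair the gap's move is 0.2 kcal/mol: within the 0.5 kcal/mol that covers eight cases of ten; and an order that cannot be called at B3LYP-D3(BJ)/def2-SVP is called at B3LYP-D3(BJ)/def2-TZVP: the lower barrier is the (methoxycarbonyl)methyl member's.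

How often such an estimate holds was counted on some computed cases of the class; for further cases it may hold less often.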